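`C[CH:8](O)[O:11][CH:7]=[CH2:1]` goes in as the first reaction's starting material, `NC(=O)[CH:10]=[C:6]=O` and `[H][H]` as the second reaction's. They come out as `C[C-:8](O)/[O+:11]=[CH:7]\[CH3:1]` and `NC(=O)[CH2:10][CH:6]=O`, in the same order; keep both pairs of drawings open while reading these notes.

Start with the first reaction and read its molecule atom by atom. The carbon labelled C8 carries four different things: a methyl group, a hydroxyl group, the hydrogen H8 and the oxygen O11. O11 joins that carbon to a vinyl group, in which C7 is the carbon on oxygen and C1 is the methylene end. Two oxygens and a hydrogen on one carbon make C8 a hemiacetal carbon, and the other side of O11 is a vinyl ether. Nothing in the drawing is a ring, and nothing carries a charge.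

Now the change, as the two drawings have it. H8 is on C8 at the start and on C1 at the end. C8-H8 breaks and C1-H8 forms. C8 and C1 are three bonds apart along the chain through O11 and C7, so the hydrogen changes ends of the chain. C7-C1 drops to a single bond, and C1, a methylene end at the start, is a methyl group in the product. C7 keeps its one hydrogen. The drawing then places a double bond at O11, with a formal plus charge on that oxygen and a formal minus charge on C8. C8 keeps its methyl and hydroxyl groups. What is new at the end is a methyl group in place of the methylene end, and two opposite formal charges on neighbouring atoms. The sequence of carbon and oxygen atoms stays as it was.

Now the second reaction. Its organic partner has an amide group at one end: a nitrogen with two hydrogens, on a carbonyl carbon. That carbonyl carbon is bonded to C10, which bears one hydrogen. C10 is double-bonded to C6, and C6 is double-bonded to an oxygen, so C6 is a ketene carbon with two double bonds and no hydrogen. The other partner is the bare hydrogen molecule: two atoms, Ha and Hb, and one bond between them.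

The change is an addition across C10-C6. Ha-Hb breaks. C10-Ha forms and C6-Hb forms, so two bonds form and one breaks. C10-C6 drops to a single bond. C10, C6, Hb and Ha are the reacting atoms, and at the transition state they form a ring of four atoms. C10 ends as a methylene carbon between the amide carbonyl and C6. C6 ends as an aldehyde carbon: it carries Hb and keeps its double bond to oxygen. The amide group stays as drawn. What is new at the end is an aldehyde group in place of the ketene unit, in a molecule with no formal charges that holds both hydrogen atoms of the partner.

Side by side, the drawings share a few features. Each has a carbon-carbon double bond at the start that is a single bond at the end, and each ends with a new bond from carbon to hydrogen. Both chains carry oxygen throughout, and neither drawing has a ring. They part in plenty of other places. The hydrogen of the first reaction is already on the molecule, on a carbon, and moves to another carbon; the hydrogens of the second reaction arrive from outside, out of a bond between two hydrogens. The first reaction makes one new bond to hydrogen and the second makes two. The first reaction's product carries formal charges and the second's none. Nitrogen appears only in the second reaction, and a hydroxyl group only in the first.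

Counting inputs on the two drawings, two molecules go into the second reaction, one into the first reaction; in both a hydrogen is among the atoms whose bonds form or break.

All barriers here stand at ωB97M-V/def2-TZVP on geometries from B3LYP-D3(BJ)/def2-SVP in the gas phase; the first reaction's barriers are counted from the minimum at the reactant end of the path, the second's from the separated molecules. A frequency calculation at B3LYP-D3(BJ)/def2-SVP gives the zero-point and thermal terms; the temperature is 298.15 K.

The barrier of the first reaction, kind by kind, in kcal/mol: 65.5 (electronic energy), 61.6 (with zero-point energy), 61.3 (enthalpy), 62.1 (free energy, harmonic, 1 atm), 62.0 (free energy, low modes after Grimme, 1 M).

The barrier of the second reaction, kind by kind, in kcal/mol: 54.7 (electronic energy), 57.5 (with zero-point energy), 55.3 (enthalpy), 65.4 (free energy, harmonic, 1 atm), 63.2 (free energy, low modes after Grimme, 1 M).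

At 298.15 K a move of the standard state from 1 atm to 1 M takes 1.9 kcal/mol (RT ln 24.46) off a free-energy barrier where two molecules become one saddle point, as in the second reaction; where one species goes in, as in the first reaction, it changes nothing. Apart from the standard state, the last step moves the first reaction's barrier by -0.1 and the second's by -0.3 kcal/mol: the low modes' treatment after Grimme.

With a hydrogen moving onto carbon in both drawings, with zero-point energy the first reaction's barrier changes by -3.9 and the second reaction's by +2.8 kcal/mol: the lower step, by 6.7 kcal/mol, is the first reaction's. Setting the vinyl hemiacetal beside the ketene and its hydrogen partner, the first reaction's barrier is the higher by 10.8 kcal/mol in electronic energy and the lower by 1.2 kcal/mol in free energy (low modes after Grimme, 1 M): the two have changed places. One drawing moves a hydrogen along a chain, the other puts two hydrogens onto a ketene. Step by step, the first reaction's barrier less the second's changes by -6.7 with zero-point energy, by +1.9 on the way to enthalpy, by -9.3 on the way to free energy and by +2.1 kcal/mol in the last step: together -12.0 kcal/mol, from +10.8 kcal/mol in electronic energy to -1.2 kcal/mol in free energy (low modes after Grimme, 1 M). No step moves the gap as far as the step to free energy; what the step to free energy gives, the last step takes back in part.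

For the ketene with its hydrogen partner and the hemiacetal on its own, going from enthalpy to free energy (harmonic, 1 atm) moves the second reaction's barrier by +10.1 and the first reaction's by +0.8 kcal/mol: the second reaction's step is the higher by 9.3 kcal/mol. The hemiacetal is one molecule at the start and still one structure at its saddle point. The first reaction: translation 0.0, rotation 0.0, vibrations +0.8 kcal/mol: together the step of +0.8 kcal/mol from enthalpy to free energy (harmonic, 1 atm). Two molecules, the ketene and the hydrogen partner, are one structure at the saddle point of the second reaction. The second reaction: translation +8.3, rotation +0.9, vibrations +0.9 kcal/mol: together the step of +10.1 kcal/mol from enthalpy to free energy (harmonic, 1 atm). Taking both saddle points side by side, translation and rotation, the motion of whole molecules, move the second reaction's barrier by +9.2 and the first reaction's by 0.0 kcal/mol. The ketene with its hydrogen partner is the two-molecule side of this pair, and as in 100 of 100 pairs of this kind, the reaction from two molecules has the higher step from enthalpy to free energy. At the saddle point the two partners are one structure: what were free motions of two whole molecules are vibrations of one; that costs entropy, and so free energy at 298.15 K.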